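Notes on this step, starting at the reactant end of the path, where the drawn structures are all I have. On one side sits the diazo compound `CC[CH:8]=[N+:6]=[N-:7]`, on the other the alkyne `CCC[C:5]#[C:3]C`. The whole reaction as drawn: `CC[CH:8]=[N+:6]=[N-:7].CCC[C:5]#[C:3]C>>CCC[C:5]1=[C:3](C)[N:7]=[N:6][C@H:8]1CC`. As drawn, from left to right, this step is a 1,3-dipolar cycloaddition of a diazo compound to an alkyne.

Left side, atom by atom. C8 carries an ethyl group and one hydrogen and is double-bonded to N6. N6 holds the positive formal charge and N7, the terminal nitrogen, holds the negative one. In the alkyne, C5 carries a propyl group, C3 carries a methyl group, and a triple bond joins the two. Neither partner contains a ring.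

Right side. The product `CCC[C:5]1=[C:3](C)[N:7]=[N:6][C@H:8]1CC` has a ring of five atoms: C8 joined to N6, N6 to N7, N7 to C3, C3 to C5, and C5 back to C8. C8 is a stereocentre, with the ethyl group and its hydrogen on it. The propyl group stays on C5 and the methyl group stays on C3. Two bonds form, C8-C5 and N7-C3. C8-N6 drops to a single bond. C5-C3 is drawn triple on the left and double on the right. The product carries no formal charges.

Open for now: where the transition state sits, how high it stands, and how far the two forming bonds have come there.

Bond orders are Wiberg bond orders in the IAO basis and charges are IAO charges. Unless something else is named, barriers are counted from the complex of the two partners and given in electronic energy, in the gas phase, at B3LYP-D3(BJ)/def2-SVP. The path has a single stage.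

Start with the gaps between C8 and C5 and between N7 and C3: 2% into the stretch of the path in which the bonds change, the electronic energy at B3LYP-D3(BJ)/def2-SVP in the gas phase stands at 11.9 kcal/mol above the complex of the two partners; C8-C5 is 2.62 Å long (bond order 0.06), N7-C3 is 2.65 Å long (0.05).

Where does the transition state lie? The transition state lies at 32% of the stretch of the path in which the bonds change.

How high is the barrier? The calculation gives an 18.6 kcal/mol barrier above the complex of the two partners, in electronic energy at B3LYP-D3(BJ)/def2-SVP in the gas phase. Beside it stands a 20.6 kcal/mol barrier above the complex of the two partners, in electronic energy at ωB97M-V/def2-TZVP//B3LYP-D3(BJ)/def2-SVP in the gas phase.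

How far have the two forming bonds come at that point? The two forming bonds have made 26% of their change in bond order at the transition state, on average: by that measure (under 40% early, over 60% late) it is early; where it lies on the way, in per cent of the stretch, is another measure.

Then back to C8-C5 and N7-C3: 75% into the stretch of the path in which the bonds change, the electronic energy at B3LYP-D3(BJ)/def2-SVP in the gas phase stands at 10.8 kcal/mol below the complex of the two partners; C8-C5 is 1.75 Å long (bond order 0.86), N7-C3 is 1.86 Å long (0.76). The point at 75% of that stretch is not the path's end: its energy stands 37.5 kcal/mol above the minimum at the product end of the path. The step has a reaction energy that comes to -48.3 kcal/mol between the minima at the two ends of the path, in electronic energy at B3LYP-D3(BJ)/def2-SVP in the gas phase.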